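Read `COC(=O)[C:3]1=[C:4](F)[C:9](=[O:1])[C:7](=[O:2])[O:10]1>>COC(=O)[C:3]([C:4](F)=[C:9]=[O:1])=[O:10].[C-:7]#[O+:2]` and tell me: which bonds, by their atom labels, have to be made and which broken? As drawn, from left to right, this step is a loss of carbon monoxide from a furan-2,3-dione to an alpha-oxoketene. On the left you have one molecule, `COC(=O)[C:3]1=[C:4](F)[C:9](=[O:1])[C:7](=[O:2])[O:10]1`, a five-membered ring with one ring oxygen and two adjacent carbonyl carbons. On the right you have two, the open-chain ketene `COC(=O)[C:3](=[O:10])[C:4](F)=[C:9]=[O:1]` and carbon monoxide `[C-:7]#[O+:2]`. Two bonds break, O10-C7 and C7-C9. These are the two ring bonds of C7, so the ring opens and C7 leaves with O2 as the small product. Does a link appear between atoms that were apart in the reactant? No: every bond on the product side joins atoms that are already bonded on the left. What is new lies in the drawn bond orders. O10-C3 rises to a double bond, and O10 becomes a ketone oxygen. C9-C4 rises to a double bond, which gives the ketene unit with C9 at its centre. C4-C3 drops to a single bond. C7-O2 rises to a triple bond, and as drawn C7 bears the negative formal charge and O2 the positive one. What sits at the reacting atoms? C4 carries the fluorine, and C3 carries the methyl ester group. The geometries, the harmonic frequencies and the energies all come from one level, B3LYP-D3(BJ)/def2-SVP in the gas phase; a reaction energy here is the product side's energy less the reactant side's, taken between the separate, relaxed molecules of the two sides; the class is one in which one molecule becomes two. This step's reaction energy: 23.4 kcal/mol in electronic energy, 19.2 kcal/mol with zero-point energy; the correction is -4.2 kcal/mol. Every vibration keeps some energy even at absolute zero, its zero-point energy; one molecule ends as two, so some vibrations have turned into free motion, and the product side holds less zero-point energy. Over 8,144 computed steps of every class in which one molecule becomes two (up to 24 non-hydrogen atoms), the corrections centre on a median of -3.8 kcal/mol, with four in five between -5.0 kcal/mol and -2.4 kcal/mol; for a step whose class is not counted, that gives: electronic reaction energy less 3.8 kcal/mol, margin 1.4 kcal/mol. Set apart as this class, 350 counted steps show a median correction of -4.3 kcal/mol, with -4.5 kcal/mol to -3.9 kcal/mol for four in five; this step lies inside that range. For a further step of the class: take 4.3 kcal/mol off its electronic reaction energy to obtain the one with zero-point energy; margin 0.4 kcal/mol, that range's farthest reach from its median; what the margin covers is the correction's spread, not the error of a reaction energy. The coarser rule, worked on this step, gives 19.6 kcal/mol where the calculation has 19.2 kcal/mol: 0.4 kcal/mol apart, inside the coarser rule's margin of 1.4 kcal/mol. By the class's rule the estimate is 23.4 kcal/mol less 4.3 kcal/mol, or 19.1 kcal/mol: a gap of 0.1 kcal/mol to the computed 19.2 kcal/mol, inside that rule's margin of 0.4 kcal/mol; the nearer estimate is the class's. On the same geometries the more reliable ωB97M-V/def2-TZVP gives this step an electronic reaction energy of +16.2 kcal/mol.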